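The ring of atoms in which the bonds change is found by tracing the labels through the reaction `C[Si](C)(C)O/[CH:3]=[CH:9]/[CH2:8][O:2][CH:7]=[CH2:1]>>C[Si](C)(C)O[C@H:3]([CH2:1][CH:7]=[O:2])[CH:9]=[CH2:8]`. At the saddle point that ring holds six atoms, C1, C7, O2, C8, C9 and C3, and its shape is a boat. As drawn, from left to right, this step is a Claisen-type [3,3]-sigmatropic rearrangement of an allyl vinyl or allyl aryl ether, sulfide or amine.

What is the starting molecule? It is `[CH2:1]=[CH:7][O:2][CH2:8]/[CH:9]=[CH:3]/O[Si](C)(C)C`, an open chain. C1 is a methylene end, double-bonded to C7. C7 carries one hydrogen and is joined to O2. O2 is joined to the methylene carbon C8, and C8 is joined to C9. C9 is double-bonded to C3, and that double bond is drawn trans.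

What stands on the reacting atoms? C3 carries one hydrogen and a trimethylsilyloxy group, whose silicon bears three methyl groups. C9, next to C3, carries one hydrogen. C1, C7 and C8 carry hydrogen alone, and O2 is bonded to C7 and C8 and to nothing else. The trimethylsilyloxy group is thus the one substituent on the six reacting atoms.

What does the product look like? It is `[CH2:8]=[CH:9][C@@H:3]([CH2:1][CH:7]=[O:2])O[Si](C)(C)C`. O2 is now the oxygen of an aldehyde group at C7, and C7 is joined to the methylene carbon C1. C1 is joined to C3, which carries a hydrogen, the trimethylsilyloxy group, C1 and C9. C9 is double-bonded to C8, now a methylene end, so a vinyl group stands on C3. C3 has four different groups and is drawn with one configuration.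

Which bonds change on the way? One bond forms and one breaks. C1-C3 forms, a new bond between the methylene end and the carbon bearing the trimethylsilyloxy group. O2-C8 breaks, which parts the oxygen from the methylene carbon. C7-O2 rises to a double bond, and C8-C9 rises to a double bond. C1-C7 drops to a single bond, and C9-C3 drops to a single bond. The trimethylsilyloxy group keeps its place on C3.

Energies are electronic, at B3LYP-D3(BJ)/def2-SVP in the gas phase, counted from the minimum at the reactant end of the path; how far a bond has come means the share made of its change in Wiberg bond order between the path's two ends. The step has a barrier of 28.6 kcal/mol and a reaction energy of -12.3 kcal/mol. The saddle point in numbers: C1-C3 2.47 Å (bond order 0.27) and O2-C8 2.11 Å (bond order 0.29). There the two forming and breaking bonds have come 48% of their way on the mean; in its class, 2,117 steps computed alike, the median is 44% and eight of ten lie between 37% and 54%: this step lies inside that span. Halved at the median of their reaction energies, -16.3 kcal/mol, these steps show a median of 41% at the saddle points of the more downhill half and of 46% in the other half: in this class the bonds have come less far at the saddle points of the more downhill steps; this step is of the less downhill half. Its class beside two others computed alike, in the order of their median reaction energies; each gives that median and the median of how far the bonds have come at the saddle points: an allylboration of an aldehyde, 67 steps: -36.4 kcal/mol, 38%; this step's class, 2,117 steps: -16.3 kcal/mol, 44%; a loss of dinitrogen from a 2,5-disubstituted tetrazole to a nitrile imine, 74 steps: +20.4 kcal/mol, 68%. On a next step of this step's class allow for 10 points to either side of the class's median: eight of ten or more of its steps lie within that; less far the more downhill that next step is.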